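`CCC/[C:6](C)=[S+:1]/[O-:9].C[C:5]#[C:2]CC#N`

The ring of atoms in which the bonds change runs through C6, S1, O9, C5 and C2 in the reaction `CCC/[C:6](C)=[S+:1]/[O-:9].C[C:5]#[C:2]CC#N>>CCC[C@@:6]1(C)[S:1][O:9][C:5](C)=[C:2]1CC#N`, five atoms in all: three from the sulfur-containing molecule and two from the nitrile. In the sulfur-containing molecule, C6 is double-bonded to S1, S1 bears a formal positive charge, and O9, attached to S1, bears a formal negative charge. C6 holds a propyl group and a methyl group, so this reacting carbon has no hydrogen on it. The nitrile has an internal triple bond between C2 and C5. C5 holds a methyl group, and C2 holds a methylene group that carries the cyano group. C6-C2 forms at the carbon end of the three-atom unit, and O9-C5 forms at its oxygen end. C6-S1 drops to a single bond, and C2-C5 goes from a triple to a double bond. The product contains a new five-membered ring with one carbon-carbon double bond in it. S1 and O9 carry no formal charge there, and C6 is a stereocentre, drawn in one configuration.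

30 reactions that we have computed ourselves make up a card (a summary in numbers, counted over reactions of one class) of this reaction's class: each is, as drawn, a 1,3-dipolar cycloaddition of a sulfine (a thiocarbonyl oxide) to an alkyne; these reactions all pair a thiocarbonyl S-oxide with ethyne or a disubstituted alkyne. All energies here are electronic, at ωB97M-V/def2-TZVP//B3LYP-D3(BJ)/def2-SVP in the gas phase, and a barrier is measured from the separated molecules. The barriers on the card centre on a median of 21.7 kcal/mol and, for eight of ten, stay between 15.3 kcal/mol and 24.7 kcal/mol. On its own members, one left out at a time, the card's estimate errs by 3.0 kcal/mol on the mean and stays within two kcal/mol for 40% of them. Made without this reaction, the estimate is 21.7 kcal/mol. For this reaction the calculation gives a barrier of 24.3 kcal/mol. That lies inside the span of the card's middle eight tenths. The estimate is 2.6 kcal/mol too low; this miss is about as large as the card's mean error, 3.0 kcal/mol. At the saddle point, for C6-C2 the card's middle eight tenths run from 2.17 Å to 2.44 Å, the card's estimate is 2.29 Å, the calculated length 2.26 Å; for O9-C5 the card's middle eight tenths run from 1.89 Å to 2.25 Å, the card's estimate is 2.16 Å, the calculated length 2.14 Å.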